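`c1cc([N+:6](=[CH2:3])[CH-:1]/[CH:8]=[CH:9]\[CH3:4])ccn1`

The task is to follow H4 from C4 to C3 along the computed path, and to state where the transition state lies and how high the barrier is.

At the two ends of the path the structures are these: `c1cc([N+:6](=[CH2:3])[CH-:1]/[CH:8]=[CH:9]\[CH3:4])ccn1>>c1cc([N:6]([CH3:3])/[CH:1]=[CH:8]\[CH:9]=[CH2:4])ccn1`. On the left, C4 is a methyl group carrying H4 and two further hydrogens, and it is joined to C9. C9 and C8 are linked by a double bond, C8 is joined to C1, and C1 bears one hydrogen and the formal negative charge. C1 is bonded to N6, which bears the formal positive charge and a double bond to the methylene carbon C3. The third substituent on N6 is a pyridine ring, a six-membered ring attached through the carbon opposite its ring nitrogen. On the right, both formal charges are gone: N6 has three single bonds, C3 has become a methyl group, and C4 has become a methylene end. Read along the heavy atoms, the chain runs C4, C9, C8, C1, N6, C3: six atoms, with H4 leaving one end and arriving at the other. The step drawn here, read from left to right, is a [1,6] shift of hydrogen from a methyl group, cis to the dipole on the far carbon of the vinyl group, to the methylene end of a vinyl azomethine ylide, giving an N-methyl-1-aminodiene.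

The drawing fixes the bonds. H4-C3 forms and H4-C4 breaks. C4-C9 rises to a double bond and C8-C1 rises to a double bond, while C9-C8 drops to a single bond and N6-C3 drops to a single bond. The pyridine ring is drawn alike on both sides. What the drawing leaves open is the energy of the path and the place of the transition state on it.

The setting, unless another is named: electronic energy, B3LYP-D3(BJ)/def2-SVP, the gas phase, with a barrier measured from the minimum at the reactant end of the path. By bond order is meant the Wiberg bond order in the IAO basis. The path has a single stage.

The atom to look at is H4, between C4 and C3. Once 3% of the stretch of the path in which the bonds change lies behind, the electronic energy at B3LYP-D3(BJ)/def2-SVP in the gas phase has come to 2.8 kcal/mol above the minimum at the reactant end of the path; H4-C3 measures 1.92 Å (bond order 0.11), H4-C4 measures 1.14 Å (0.83).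

Where does the transition state lie? 35% of the stretch of the path in which the bonds change lies before the transition state.

How high is the barrier? The step has a barrier of 4.6 kcal/mol at B3LYP-D3(BJ)/def2-SVP in the gas phase, in electronic energy, above the minimum at the reactant end of the path, and beside it stands a barrier of 6.3 kcal/mol at ωB97M-V/def2-TZVP//B3LYP-D3(BJ)/def2-SVP in the gas phase, in electronic energy, above the minimum at the reactant end of the path.

How much of their change in bond order have H4-C3 and H4-C4 made at the transition state? The two forming and breaking bonds have made 28% of their change in bond order at the transition state, on average: by that measure (under 40% early, over 60% late) it is early; where it lies on the way, in per cent of the stretch, is another measure.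

The bonds to look at next are again H4-C3 and H4-C4. Once 74% of the stretch of the path in which the bonds change lies behind, the electronic energy at B3LYP-D3(BJ)/def2-SVP in the gas phase has come to 14.1 kcal/mol below the minimum at the reactant end of the path; H4-C3 measures 1.11 Å (bond order 0.85), H4-C4 measures 1.78 Å (0.09).

The path goes on beyond the point at 74% of that stretch: the energy there is still 14.7 kcal/mol above the minimum at the product end of the path. The calculation gives a -28.8 kcal/mol reaction energy at B3LYP-D3(BJ)/def2-SVP in the gas phase, in electronic energy, between the minima at the two ends of the path.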